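Start with me at the reactant end of the path, with the whole step in front of you: `CO[C:6]1=[C:8](OC)[C@H:9]2CC[C@@H:3]1[C:4]2=[O:2]>>CO[C:6]1=[CH:3]CC[CH:9]=[C:8]1OC.[C-:4]#[O+:2]`.

What do you see on the left? A bicyclic ketone, `CO[C:6]1=[C:8](OC)[C@H:9]2CC[C@@H:3]1[C:4]2=[O:2]`. Take its atoms one by one. C3 and C9 are the two bridgeheads, and three bridges run between them. One bridge is the single carbon C4, which carries the carbonyl oxygen O2. Another is a pair of methylene groups. The third is made of C6 and C8, joined by a double bond, and each of these two carbons bears a methoxy group.

What do you see on the right? Two molecules: the diene `COC1=CCCC=C1OC`, a six-membered carbon ring with its two methoxy groups, and carbon monoxide, `[C-]#[O+]`.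

The step drawn here, read from left to right, is a cheletropic loss of carbon monoxide from a cyclic ketone to a diene.

Now read off what has to happen. Two bonds break, C9-C4 and C3-C4, and C4 leaves with O2 as one small molecule. In the ring, C9-C8 rises to a double bond, C6-C3 rises to a double bond, and C8-C6 drops to a single bond. Between C4 and O2, the double bond drawn on the left becomes the triple bond drawn on the right.

You need two conventions for the walk along the path. Energies are given in electronic energy at B3LYP-D3(BJ)/def2-SVP in the gas phase, unless something else is named, and a barrier is counted from the minimum at the reactant end of the path. Also, the bond orders are of Wiberg's kind, in the IAO basis.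

So two questions are open. Where along the path does the transition state lie? And do C9-C4 and C3-C4 change as a pair, or one after the other?

Let us walk. Take C4 and its two bonds to the bridgeheads on the computed path: at 2% of the stretch of the path in which the bonds change the electronic energy at B3LYP-D3(BJ)/def2-SVP in the gas phase is 9.6 kcal/mol above the minimum at the reactant end of the path, with C9-C4 at 1.62 Å (bond order 0.86), C3-C4 at 1.61 Å (0.87).

Keep your eye on those same two bonds and go on to the top of the climb. Where is that top? The transition state comes at 44% of the stretch of the path in which the bonds change. Judged by how far the bond changes have come, the transition state is central. And what do the two bonds look like at that spot? At 44% of the stretch of the path in which the bonds change the electronic energy at B3LYP-D3(BJ)/def2-SVP in the gas phase is 31.8 kcal/mol above the minimum at the reactant end of the path, with C9-C4 at 2.05 Å (bond order 0.43), C3-C4 at 2.04 Å (0.44).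

How high is this saddle point? The calculation gives the climb to it as a 31.8 kcal/mol barrier in electronic energy above the minimum at the reactant end of the path at B3LYP-D3(BJ)/def2-SVP in the gas phase. Next to it stands a 35.5 kcal/mol barrier in electronic energy above the minimum at the reactant end of the path at ωB97M-V/def2-TZVP//B3LYP-D3(BJ)/def2-SVP in the gas phase.

Now the second question. Do the two bonds to C4 move as a pair? Along the path C9-C4 and C3-C4 change together. Along the path the bonds change in one stage.

Go past the saddle point and look once more at C4 and its two old partners, C9 and C3: at 98% of the stretch of the path in which the bonds change the electronic energy at B3LYP-D3(BJ)/def2-SVP in the gas phase is 11.6 kcal/mol above the minimum at the reactant end of the path, with C9-C4 at 2.65 Å (bond order 0.05), C3-C4 at 2.65 Å (0.06). The point at 98% of that stretch is not the path's end: its energy stands 11.8 kcal/mol above the minimum at the product end of the path. The whole step has a reaction energy in electronic energy between the minima at the two ends of the path at B3LYP-D3(BJ)/def2-SVP in the gas phase that comes to -0.2 kcal/mol.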